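Start with what the drawing itself shows: `CS(=O)(=O)/[CH:7]=[CH:5]/[CH:6]=[CH2:1].c1coc(C[CH:4]=[O:2])c1>>CS(=O)(=O)[C@@H:7]1[CH:5]=[CH:6][CH2:1][C@@H:4](Cc2ccco2)[O:2]1`. C7 carries the methylsulfonyl group, and C5 and C6 bear only hydrogen. C1 is a bare methylene end. C4 is the aldehyde carbon, double-bonded to O2, and a methylene group ties it to the furan ring. As drawn, from left to right, this step is a hetero-Diels-Alder reaction of a diene with a heterodienophile.

What must change? Two bonds form, C1-C4 and C7-O2. C7 and C1 are the ends of the chain, so a ring of six atoms closes in the product, with O2 as one of its members. C4-O2 drops to a single bond, and so do C1-C6 and C5-C7, while C6-C5 rises to a double bond.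

The drawing stops there, and several things remain to be established. How high is the barrier? What is the energy between the two sides? How far do these numbers differ from level to level? The saddle point and the minima on both sides were optimised at B3LYP-D3(BJ)/def2-SVP. At that saddle point the reacting atoms form a ring of six atoms, and the transition state is exo. Every other level here is a single point on those same structures.

Here the level is B3LYP-D3(BJ)/def2-SVP in the gas phase, energies are told in electronic energy and a barrier is measured from the separated molecules, save where something else is named. For the height, the geometry's own level has a barrier of 16.2 kcal/mol at B3LYP-D3(BJ)/def2-SVP in the gas phase, in electronic energy, above the separated molecules. Between the two sides stands a -35.8 kcal/mol reaction energy at B3LYP-D3(BJ)/def2-SVP in the gas phase, in electronic energy, between the separate, relaxed molecules of the two sides.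

A sceptic asks next what becomes of these numbers. The calculation yields a barrier of 27.8 kcal/mol at B3LYP/6-31G(d)//B3LYP-D3(BJ)/def2-SVP in the gas phase, in electronic energy, above the separated molecules. Beside it stands a -23.5 kcal/mol reaction energy at B3LYP/6-31G(d)//B3LYP-D3(BJ)/def2-SVP in the gas phase, in electronic energy, between the separate, relaxed molecules of the two sides. In electronic energy in the gas phase, the change from B3LYP-D3(BJ)/def2-SVP to B3LYP/6-31G(d)//B3LYP-D3(BJ)/def2-SVP raises the barrier, counted from the separated molecules, by 11.6 kcal/mol.

Keep that basis set and change the functional: what then? The barrier comes out as a barrier of 19.6 kcal/mol at M06-2X/6-31G(d)//B3LYP-D3(BJ)/def2-SVP in the gas phase, in electronic energy, above the separated molecules. The two sides are separated by a -38.9 kcal/mol reaction energy at M06-2X/6-31G(d)//B3LYP-D3(BJ)/def2-SVP in the gas phase, in electronic energy, between the separate, relaxed molecules of the two sides. In electronic energy in the gas phase, the change from B3LYP-D3(BJ)/def2-SVP to M06-2X/6-31G(d)//B3LYP-D3(BJ)/def2-SVP raises the barrier, counted from the separated molecules, by 3.4 kcal/mol.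

A third functional remains, with two basis sets, and each needs its own check. With the first of them, the calculation arrives at a barrier of 22.6 kcal/mol at ωB97X-D/6-311+G(d,p)//B3LYP-D3(BJ)/def2-SVP in the gas phase, in electronic energy, above the separated molecules. Its counterpart for the two sides is a -34.7 kcal/mol reaction energy at ωB97X-D/6-311+G(d,p)//B3LYP-D3(BJ)/def2-SVP in the gas phase, in electronic energy, between the separate, relaxed molecules of the two sides. In electronic energy in the gas phase, the change from B3LYP-D3(BJ)/def2-SVP to ωB97X-D/6-311+G(d,p)//B3LYP-D3(BJ)/def2-SVP raises the barrier, counted from the separated molecules, by 6.4 kcal/mol.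

What does the second basis set give on the same structures? The answer for the height is a barrier of 25.6 kcal/mol at ωB97X-D/def2-TZVP//B3LYP-D3(BJ)/def2-SVP in the gas phase, in electronic energy, above the separated molecules. For the two sides it is a -31.5 kcal/mol reaction energy at ωB97X-D/def2-TZVP//B3LYP-D3(BJ)/def2-SVP in the gas phase, in electronic energy, between the separate, relaxed molecules of the two sides. In electronic energy in the gas phase, the change from B3LYP-D3(BJ)/def2-SVP to ωB97X-D/def2-TZVP//B3LYP-D3(BJ)/def2-SVP raises the barrier, counted from the separated molecules, by 9.4 kcal/mol.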